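The forecaster saw the drawn structures, the list of bonds that change, the level and the medium; it saw no energy, no length and no bond order. The reaction is `C[C:7](C)=[N:4][CH2:3]O.[O:6]=[CH2:2]>>C[C:7](C)([N:4]1[O:6][CH2:2]1)[CH2:3]O`. In the naming used below, partner A is `C[C:7](C)=[N:4][CH2:3]O`, which bears C3, N4 and C7, and partner B is `[CH2:2]=[O:6]`, which bears C2 and O6. The drawing says what has to happen. C3, the carbon of the hydroxymethyl group, is bonded to N4 on the left and to C7 on the right: C3-N4 breaks and C7-C3 forms. N4 then takes up both atoms of the carbonyl group, in that C2-N4 forms and N4-O6 forms, and a three-membered ring of one nitrogen, one oxygen and one carbon closes. C7-N4 drops to a single bond, and C2-O6 drops to a single bond.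

The forecaster reasoned that four bonds must change within one transition state. It reasoned that nitrogen would give away one substituent while it captures the aldehyde. In the forecaster's view the two methyl groups on C7 would give that carbon no special ability to accept the migrating group. The hydroxyl group on C3 was thought to offer no help to the carbon in transit, which is probably mistaken, since an oxygen lone pair can stabilise an adjacent electron-poor carbon. The forecaster argued that the product would bring no drive of its own, since two double bonds are exchanged for single bonds and a small ring is closed. A very demanding climb was therefore expected. For the geometry, the forecaster judged that the shift of C3 would be the hardest and most advanced part, so that the breaking bond should already be stretched. The forecaster pictured the new bond from C2 to nitrogen as partly made, and it expected that this bond would still be well away from its final length. The forecaster concluded that the transition state should look like the product.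

The geometry comes before the energy. The breaking bond starts with C3-N4 at 1.44 Å at the reactant end of the path, and the optimised saddle point has C3-N4 at 2.05 Å at the transition state. On this distance, the forecast of 2.15 Å for C3-N4 was 0.10 Å too long, which counts as a hit. The bond from the carbonyl carbon to nitrogen is found with C2-N4 at 1.53 Å, and it ends with C2-N4 at 1.42 Å at the product end of the path. The blind forecast of 1.95 Å for C2-N4 at the transition state was 0.42 Å too long. The other two forming bonds appear at the saddle point as C7-C3 at 2.14 Å and N4-O6 at 2.15 Å. The vibrational analysis yields a single imaginary frequency of 442i cm-1; in it C3-N4 makes up 46% of the stretching of the four forming and breaking bonds in the imaginary mode, and N4-O6 makes up 32% of the stretching of the four forming and breaking bonds in the imaginary mode.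

How far has each bond come? For what follows, charges are IAO charges and bond orders are Wiberg bond orders in the IAO basis, at B3LYP-D3(BJ)/def2-SVP. In these terms C2-N4 has made 84% of its change in bond order at the transition state, and C3-N4 has made 68% of its change in bond order. For the remaining pair, C7-C3 has made 31% of its change in bond order, and N4-O6 has made 28% of its change in bond order. The guess that the shift of C3 would be the most advanced part does not hold: C2-N4 has come further. As to the sequence, along the path C7-C3 lags behind C2-N4, and along the path C7-C3 and N4-O6 change together. Charge moves between the molecules as well: partner A has given up 0.42 e of charge at the transition state. Oxygen carries it, with O6 with a charge of -0.37 e at the reactant end of the path and O6 with a charge of -0.62 e at the transition state. Over the whole set, the four forming and breaking bonds have made 53% of their change in bond order on average. Regarding the place of the saddle point on the path, the blind forecast that the transition state would be late does not hold: this is a central transition state.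

Now the energy: energies are given in electronic energy at ωB97M-V/def2-TZVP//B3LYP-D3(BJ)/def2-SVP in the gas phase, unless something else is named, and a barrier is counted from the separated molecules. Split into its parts, the 85.7 kcal/mol of electronic energy to distort partner A, the 23.0 kcal/mol of electronic energy to distort partner B and the electronic interaction energy of -33.0 kcal/mol between them add up to the barrier of 75.7 kcal/mol in electronic energy above the separated molecules at B3LYP-D3(BJ)/def2-SVP in the gas phase. With the single-point energy the calculation gives a barrier of 80.0 kcal/mol in electronic energy above the separated molecules at ωB97M-V/def2-TZVP//B3LYP-D3(BJ)/def2-SVP in the gas phase. Against this value, the blind forecast of 75.0 kcal/mol for the barrier in electronic energy above the separated molecules at ωB97M-V/def2-TZVP//B3LYP-D3(BJ)/def2-SVP in the gas phase was 5.0 kcal/mol too low.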